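Bonds to track in `CC[N+:4](=[CH2:9])[O-:5].CN(C)C(=O)[C:1]#[N:3]>>CC[N:4]1[CH2:9][N:3]=[C:1](C(=O)N(C)C)[O:5]1`: C9-N3 and O5-C1 are the two that form. C9-N4 drops to a single bond. N3-C1 is drawn triple on the left and double on the right. N4-O5 is drawn single on both sides, with a formal plus on N4 and a formal minus on O5 on the left and neither charge on the right. As drawn, from left to right, this step is a 1,3-dipolar cycloaddition of a nitrone to a nitrile. Partner A is `[CH2:9]=[N+:4]([O-:5])CC`, which bears N4, O5 and C9, and partner B is `CN(C)C(=O)[C:1]#[N:3]`, which bears C1 and N3.

Now the groups. On partner A, N4 carries an ethyl group and C9 is the methylene end. On partner B, C1 carries the dimethylamide group and N3 is the terminal atom of the cyano group, with no substituent. Making both new bonds links N4, C9, N3, C1 and O5 in a ring of five atoms, so the ethyl group ends up on ring atom N4 and the dimethylamide group on ring atom C1.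

Open questions: how long are the two new bonds at the saddle point, how far has each come, and where does that structure lie between the two ends? Which way does charge move between the partners? What does it cost to bend each one into shape? How high is the barrier, and where does the step end?

Geometry comes next. At the saddle point the reacting atoms form a ring of five atoms, and the optimised structure has lengths of 1.97 Å for C9-N3 and 1.90 Å for O5-C1 at the transition state. It carries a single imaginary frequency of 462i cm-1.

Definitions for the bond talk: by bond order is meant the Wiberg bond order in the IAO basis, by charge the IAO charge, at B3LYP-D3(BJ)/def2-SVP. With those in hand, the bond order of C9-N3 at the transition state, 0.45, and that of O5-C1, 0.42, are about the same. For the bonds drawn in the partners, the structure has C9-N4 with a bond order of 1.37 at the transition state, N3-C1 with a bond order of 2.39 and N4-O5 with a bond order of 1.13. As for progress, C9-N3 has made 44% of its change in bond order, and O5-C1 has made 38% of its change in bond order. On average the two forming bonds stand at 41% of their change in bond order, and the structure has a synchronicity of 0.93 at the transition state. This is a central transition state. The path runs in one stage.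

Now charge: which partner gives it up? Partner A has given up 0.09 e of charge at the transition state, and partner B has taken up 0.09 e of charge at the transition state. At the methylene end of partner A, the path shows a charge of -0.24 e on C9 at the reactant end of the path and a charge of -0.09 e on C9 at the transition state.

On to energies. Unless something else is named, an energy here is an electronic energy at ωB97M-V/def2-TZVP on geometries from B3LYP-D3(BJ)/def2-SVP in the gas phase, and a barrier is counted from the complex of the two partners. How high is the step? The climb comes out as a barrier of 20.0 kcal/mol in electronic energy above the complex of the two partners at ωB97M-V/def2-TZVP//B3LYP-D3(BJ)/def2-SVP in the gas phase.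

What does the bending cost? The electronic distortion energy of partner A at B3LYP-D3(BJ)/def2-SVP in the gas phase, 21.7 kcal/mol, is larger than that of partner B, 7.9 kcal/mol. Between the two bent partners, the calculation finds an electronic interaction energy of -24.1 kcal/mol between the two distorted partners at the transition state at B3LYP-D3(BJ)/def2-SVP in the gas phase.

Where does the step end? It ends with a reaction energy in electronic energy between the minima at the two ends of the path at ωB97M-V/def2-TZVP//B3LYP-D3(BJ)/def2-SVP in the gas phase that comes to -17.2 kcal/mol.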